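`CC(C)(C)[N+:3](=[CH2:1])[O-:9].CS[C:2]#[C:8]C>>CS[C:2]1=[C:8](C)[CH2:1][N:3](C(C)(C)C)[O:9]1`

`CC(C)(C)[N+:3](=[CH2:1])[O-:9].C[C:8]#[C:2]CO>>CC(C)(C)[N:3]1[CH2:1][C:8](C)=[C:2](CO)[O:9]1`

Taken from left to right as drawn, each of the two reactions is a 1,3-dipolar cycloaddition of a nitrone to an alkyne.

The methylthio member and the hydroxymethyl member start from the same nitrone: a methylene carbon, C1, double-bonded to N3, which carries a tert-butyl group and a positive charge, with O9 on N3 holding the negative charge. Beside it on the left-hand side of each reaction stands an alkyne, with a methyl group on C8 and a triple bond between C8 and C2. The right-hand side of each reaction is a single molecule, built on a five-membered ring of O9, N3, C1, C8 and C2, with no formal charge on N3 or O9. The ring has two new bonds, C1-C8 and O9-C2. C1-N3 drops to a single bond, and C8-C2, triple on the left-hand side, is a double bond in the ring. No bond between labelled atoms is gone as drawn.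

The one group changed is the one on C2: a methylthio group, joined through its sulfur, in the methylthio member, and a hydroxymethyl group, joined through its carbon, in the hydroxymethyl member. On the left-hand side this group sits directly on C2, an alkyne carbon and one of the atoms whose bonds change. On the right-hand side it sits on that same atom, now a ring carbon bonded to O9 and double-bonded to C8.

Lower means more negative or less positive, and a lower member is named only where the two differ by more than 1.0 kcal/mol; in the solvent model no structure is relaxed again: reactants and products stand as optimised in the gas phase; the four reaction energies are electronic energies, computed at B3LYP-D3(BJ)/def2-SVP; one definition serves both members: right-hand side less left-hand side, taken between the separate, relaxed molecules of the two sides. In the gas phase, -47.7 kcal/mol is computed as the reaction energy of the methylthio member, -50.1 kcal/mol as that of the hydroxymethyl member; the hydroxymethyl member's reaction energy is the lower of the two, by 2.4 kcal/mol. The reaction energies in a conductor-like polarizable continuum model of acetonitrile are -42.5 kcal/mol (the methylthio member) and -45.2 kcal/mol (the hydroxymethyl member); the hydroxymethyl member's reaction energy is the lower of the two, by 2.7 kcal/mol. The difference, the hydroxymethyl member's reaction energy less the methylthio member's, is what a formal exchange would cost or give: the hydroxymethyl member's reaction forwards together with the methylthio member's backwards. The shifts from the gas phase to the conductor-like model of acetonitrile are +5.2 kcal/mol (the methylthio member) and +4.9 kcal/mol (the hydroxymethyl member): the difference goes from -2.4 kcal/mol to -2.7 kcal/mol, a change of 0.3 kcal/mol. In this class, where 482 pairs of 461 reactions are counted, signs aside, the median is 5.3 kcal/mol for a reaction energy's shift and 0.4 kcal/mol for a difference's change, and 0.9 kcal/mol bounds the change in eight pairs out of ten; of 315 pairs with a lower member in the gas phase, that member is still the lower in the conductor-like model of acetonitrile in 285, the other one in none, and the call is too close in 30; this pair is one of the pairs counted for the class. For a pair of the class that was not counted, take the difference in the conductor-like model of acetonitrile to be its value in the gas phase: within 0.9 kcal/mol of that value eight times out of ten; in 285 of the 315 ranked pairs the lower member stays the same; for a single reaction energy the median shift is 5.3 kcal/mol: at least twice a difference's 0.4 kcal/mol; the 0.9 kcal/mol reflects how the differences scatter, not how accurate the continuum model is. For this pair the rule is off by 0.3 kcal/mol, a miss within the 0.9 kcal/mol that covers eight pairs in ten; the ranking is the same both times: the hydroxymethyl member lies lower in the gas phase and in the conductor-like model of acetonitrile.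

How often such an estimate holds was counted on some computed cases of the class; for further cases it may hold less often.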